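I read the groups off the drawing: `CC(C)C[c:10]1[n:5][n:6][cH:4][n:11][n:3]1.C[C:1]#[CH:2]>>CC(C)C[C@@:10]12[N:5]=[N:6][C@@H:4]([N:11]=[N:3]1)[C:1](C)=[CH:2]2`. C10 carries an isobutyl group. C4 carries a lone hydrogen. The ring has six atoms, four of them nitrogen. C10 and C4 stand opposite each other across it. On the alkyne, C1 bears a methyl group and C2 a hydrogen. Two bonds form: C10-C2 and C4-C1 are the new bonds. The drawn product keeps a carbon-carbon double bond between C1 and C2.

The step drawn here, read from left to right, is a Diels-Alder reaction of an azine with an alkyne.

What should the climb look like from the structures alone? The forecaster reasoned that the electron-poor ring should be a good partner for a simple alkyne. The isobutyl group on C10 was thought to raise the barrier slightly. The forecaster expected the bending of the linear triple bond to add to the cost. For the overall energy, it expected the new bicyclic frame to cost energy. It reasoned that two new carbon-carbon bonds should repay that cost, and that the step would release energy.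

Now I fix my convention: the level is ωB97M-V/def2-TZVP//B3LYP-D3(BJ)/def2-SVP in the gas phase, the energies are given in electronic energy and a barrier is counted from the separated molecules, unless something else is named. I begin with the bare electronic energy. The calculation gives an 18.1 kcal/mol barrier above the separated molecules, in electronic energy at ωB97M-V/def2-TZVP//B3LYP-D3(BJ)/def2-SVP in the gas phase. The blind forecast of 25.0 kcal/mol for the barrier in electronic energy above the separated molecules at ωB97M-V/def2-TZVP//B3LYP-D3(BJ)/def2-SVP in the gas phase lies 6.9 kcal/mol over the calculated value.

I commit to that value as my reference and add the terms one at a time. Zero-point energy is the vibrational energy that a molecule keeps even in its lowest vibrational state. With that term I have a 19.4 kcal/mol barrier above the separated molecules, in electronic energy with zero-point energy at ωB97M-V/def2-TZVP//B3LYP-D3(BJ)/def2-SVP in the gas phase. Enthalpy is the next kind, and here I find an 18.5 kcal/mol barrier above the separated molecules, in enthalpy at ωB97M-V/def2-TZVP//B3LYP-D3(BJ)/def2-SVP in the gas phase. Free energy comes next, and it brings a 31.9 kcal/mol barrier above the separated molecules, in free energy (harmonic, 1 atm) at ωB97M-V/def2-TZVP//B3LYP-D3(BJ)/def2-SVP in the gas phase. With the low modes treated after Grimme, I read a 31.9 kcal/mol barrier above the separated molecules, in free energy (low modes after Grimme, 1 atm) at ωB97M-V/def2-TZVP//B3LYP-D3(BJ)/def2-SVP in the gas phase.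

The standard state comes last. The harmonic route now gives a 30.0 kcal/mol barrier above the separated molecules, in free energy (harmonic, 1 M) at ωB97M-V/def2-TZVP//B3LYP-D3(BJ)/def2-SVP in the gas phase. The Grimme route gives a 30.0 kcal/mol barrier above the separated molecules, in free energy (low modes after Grimme, 1 M) at ωB97M-V/def2-TZVP//B3LYP-D3(BJ)/def2-SVP in the gas phase.

Next I ask where the count starts. The two partners can start apart, or they can start as a complex. From the complex, I get a 23.0 kcal/mol barrier above the complex of the two partners, in electronic energy at ωB97M-V/def2-TZVP//B3LYP-D3(BJ)/def2-SVP in the gas phase. The same zero in free energy gives a 26.1 kcal/mol barrier above the complex of the two partners, in free energy (low modes after Grimme, 1 M) at ωB97M-V/def2-TZVP//B3LYP-D3(BJ)/def2-SVP in the gas phase.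

Where does the step lead? The step has a reaction energy that comes to -37.3 kcal/mol between the separate, relaxed molecules of the two sides, in electronic energy at ωB97M-V/def2-TZVP//B3LYP-D3(BJ)/def2-SVP in the gas phase. It also has a reaction energy that comes to -32.4 kcal/mol between the minima at the two ends of the path, in electronic energy at ωB97M-V/def2-TZVP//B3LYP-D3(BJ)/def2-SVP in the gas phase. I note a reaction energy that comes to -31.6 kcal/mol between the minima at the two ends of the path, in electronic energy at B3LYP-D3(BJ)/def2-SVP in the gas phase. The blind forecast of -20.0 kcal/mol for the reaction energy in electronic energy between the separate, relaxed molecules of the two sides at ωB97M-V/def2-TZVP//B3LYP-D3(BJ)/def2-SVP in the gas phase lies 17.3 kcal/mol over the calculated value.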